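Question: how high is the barrier, how long are the two forming bonds at the saddle point, and where on the path does the saddle point lie, when a diazo compound adds across a doubly substituted alkyne?

The forecaster thought at once of a dipolar cycloaddition on seeing the two structures. The forecaster pictured the terminal carbon of the diazo unit as its nucleophilic end and the terminal nitrogen as its electrophilic end. The forecaster judged both substituents of the alkyne to pull electrons away from the triple bond, and it reasoned that the occupied orbitals of the diazo compound should therefore steer the addition. In the forecaster's view the ester group would take up the charge that develops on the neighbouring alkyne carbon. The forecaster assumed that such a polarised pair would give an uneven transition state. The carbon-carbon contact was expected to be the tighter of the two, since the forecaster thought the diazo carbon the stronger nucleophile. The nitrogen-carbon contact was expected to stay longer, since the forecaster thought the terminal nitrogen a weaker nucleophile and that the trifluoromethyl group would offer less help to charge building there. The forecaster reasoned that both contacts would still stand well above their final values and that the alkyne would have given up only a fraction of its triple bond character. The forecaster concluded that the saddle point should come early, on a path it expected to release much heat. For the barrier, the forecaster argued that diazo compounds should react readily with activated alkynes. The forecaster thought the phenyl group would damp the diazo compound somewhat, and it reasoned that the double activation of the alkyne would make up for that.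

Now the structures as drawn. As for names, partner A is `[N-:3]=[N+:2]=[CH:5]c1ccccc1`, which bears N2, N3 and C5, and partner B is `COC(=O)[C:1]#[C:6]C(F)(F)F`, which bears C1 and C6. In the drawn reaction `c1ccc([CH:5]=[N+:2]=[N-:3])cc1.COC(=O)[C:1]#[C:6]C(F)(F)F>>COC(=O)[C:1]1=[C:6](C(F)(F)F)[N:3]=[N:2][C@@H:5]1c1ccccc1` two bonds are made: C5-C1 forms between the carbon that bears the phenyl group and the alkyne carbon that bears the ester group, and N3-C6 forms between the terminal nitrogen and the alkyne carbon that bears the trifluoromethyl group. The product `COC(=O)[C:1]1=[C:6](C(F)(F)F)[N:3]=[N:2][C@@H:5]1c1ccccc1` holds a ring of five atoms, in which C1-C6 drops to a double bond and C5-N2 drops to a single bond.

The geometry comes before the energy. The optimised saddle point, a ring of five reacting atoms, shows a C5-C1 distance of 2.28 Å at the transition state, and the path ends with a C5-C1 distance of 1.50 Å at the product end of the path. On this contact, the blind forecast of 2.20 Å for C5-C1 at the transition state was 0.08 Å too short, which counts as a hit. The second contact, to the terminal nitrogen, appears with an N3-C6 distance of 2.22 Å, against an N3-C6 distance of 1.43 Å at the product end of the path. The blind forecast of 2.55 Å for N3-C6 at the transition state was 0.33 Å too long. The motion across the saddle point has a single imaginary frequency of 356i cm-1; within it, C5-C1 makes up 57% of the stretching of the two forming bonds in the imaginary mode, while N3-C6 makes up 43% of the stretching of the two forming bonds in the imaginary mode.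

How far have the bonds come? A word on definitions: by bond order is meant the Wiberg bond order in the IAO basis, by charge the IAO charge, at B3LYP-D3(BJ)/def2-SVP. Between the two new contacts, the bond order of C5-C1 at the transition state, 0.26, and that of N3-C6, 0.28, are about the same. The alkyne keeps a C1-C6 bond order of 2.44 at the transition state, and the diazo unit has a C5-N2 bond order of 1.29 beside an N3-N2 bond order of 2.28. Measured against the whole change, the two forming bonds have made 25% of their change in bond order on average, and the analysis assigns a synchronicity of 0.98 at the transition state. Concerning the place of the saddle point on the path, the blind forecast that the transition state would be early holds: the saddle point is early. Electrons move between the molecules as well: partner A has given up 0.20 e of charge at the transition state, and partner B has taken up 0.20 e of charge at the transition state. On the diazo carbon this goes with a charge of -0.22 e on C5 at the reactant end of the path and a charge of -0.10 e on C5 at the transition state.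

The energies remain. For these, the level is ωB97M-V/def2-TZVP//B3LYP-D3(BJ)/def2-SVP in the gas phase and the energies are given in enthalpy, unless something else is named; a barrier is counted from the complex of the two partners. In the calculation the path has a single stage, and across it lies a reaction energy of -50.3 kcal/mol in enthalpy between the minima at the two ends of the path at ωB97M-V/def2-TZVP//B3LYP-D3(BJ)/def2-SVP in the gas phase. The climb to the saddle point comes out as a barrier of 12.0 kcal/mol in enthalpy above the complex of the two partners at ωB97M-V/def2-TZVP//B3LYP-D3(BJ)/def2-SVP in the gas phase. For that height, the blind forecast of 13.0 kcal/mol for the barrier in enthalpy above the complex of the two partners at ωB97M-V/def2-TZVP//B3LYP-D3(BJ)/def2-SVP in the gas phase was 1.0 kcal/mol too high, which counts as a hit.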